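The bonds at stake can be read off the drawn reaction: `FC(F)(F)c1ccc(C[C:4]#[CH:2])cc1.C[S:6][OH:9]>>C[S@@:6]([C:4](Cc1ccc(C(F)(F)F)cc1)=[CH2:2])=[O:9]`. C2-H9 and C4-S6 have to form, and O9-H9 has to break. H9 moves from O9 to the terminal carbon C2, and S6 attaches to C4, the carbon that carries the methylene group. C2-C4 is triple on the left and drawn double on the right, and S6-O9 goes from single to double. S6 keeps O9 and its methyl group, and the ring with its trifluoromethyl group is carried along untouched as drawn. As drawn, from left to right, this step is a syn addition of a sulfenic acid to an alkyne over five centres, giving the vinyl sulfoxide.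

Anyone planning this addition from a computed result has a few plain questions. How high is the barrier? How much energy does the step give back? And how far do those two numbers differ when the energies are taken at other levels on the same structures?

The saddle point and the minima on both sides were optimised at B3LYP-D3(BJ)/def2-SVP, and every other level here is a single point on those structures. The setting, unless another is named: electronic energy, B3LYP-D3(BJ)/def2-SVP, the gas phase; a barrier is measured from the complex of the two partners. On those structures the calculation gives a barrier of 15.4 kcal/mol at B3LYP-D3(BJ)/def2-SVP in the gas phase, in electronic energy, above the complex of the two partners. The step also comes with a -16.3 kcal/mol reaction energy at B3LYP-D3(BJ)/def2-SVP in the gas phase, in electronic energy, between the minima at the two ends of the path.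

Two other basis sets come next. The first of them yields a barrier of 15.4 kcal/mol at B3LYP-D3(BJ)/6-31G(d)//B3LYP-D3(BJ)/def2-SVP in the gas phase, in electronic energy, above the complex of the two partners. Going from B3LYP-D3(BJ)/def2-SVP to B3LYP-D3(BJ)/6-31G(d)//B3LYP-D3(BJ)/def2-SVP, in electronic energy in the gas phase, moves the barrier, counted from the complex of the two partners, by 0.0 kcal/mol, which counts as about the same. The same single point returns a -22.0 kcal/mol reaction energy at B3LYP-D3(BJ)/6-31G(d)//B3LYP-D3(BJ)/def2-SVP in the gas phase, in electronic energy, between the minima at the two ends of the path. The second yields a barrier of 15.3 kcal/mol at B3LYP-D3(BJ)/def2-TZVP//B3LYP-D3(BJ)/def2-SVP in the gas phase, in electronic energy, above the complex of the two partners. Going from B3LYP-D3(BJ)/def2-SVP to B3LYP-D3(BJ)/def2-TZVP//B3LYP-D3(BJ)/def2-SVP, in electronic energy in the gas phase, moves the barrier, counted from the complex of the two partners, by 0.1 kcal/mol, which counts as about the same. Its energy for the whole step is a -24.9 kcal/mol reaction energy at B3LYP-D3(BJ)/def2-TZVP//B3LYP-D3(BJ)/def2-SVP in the gas phase, in electronic energy, between the minima at the two ends of the path.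

Now the basis set stays as it was at the start and a new functional comes in. This single point gives a barrier of 12.4 kcal/mol at PBE0-D3(BJ)/def2-SVP//B3LYP-D3(BJ)/def2-SVP in the gas phase, in electronic energy, above the complex of the two partners. Going from B3LYP-D3(BJ)/def2-SVP to PBE0-D3(BJ)/def2-SVP//B3LYP-D3(BJ)/def2-SVP, in electronic energy in the gas phase, lowers the barrier, counted from the complex of the two partners, by 3.0 kcal/mol. For the whole step it returns a -21.3 kcal/mol reaction energy at PBE0-D3(BJ)/def2-SVP//B3LYP-D3(BJ)/def2-SVP in the gas phase, in electronic energy, between the minima at the two ends of the path.

The last pair of levels uses one further functional, once with each of two basis sets. The first of the pair gives a barrier of 19.1 kcal/mol at ωB97X-D/def2-SVP//B3LYP-D3(BJ)/def2-SVP in the gas phase, in electronic energy, above the complex of the two partners. Going from B3LYP-D3(BJ)/def2-SVP to ωB97X-D/def2-SVP//B3LYP-D3(BJ)/def2-SVP, in electronic energy in the gas phase, raises the barrier, counted from the complex of the two partners, by 3.7 kcal/mol. Its energy for the whole step is a -16.7 kcal/mol reaction energy at ωB97X-D/def2-SVP//B3LYP-D3(BJ)/def2-SVP in the gas phase, in electronic energy, between the minima at the two ends of the path. The second of the pair gives a barrier of 18.7 kcal/mol at ωB97X-D/def2-TZVP//B3LYP-D3(BJ)/def2-SVP in the gas phase, in electronic energy, above the complex of the two partners. Going from B3LYP-D3(BJ)/def2-SVP to ωB97X-D/def2-TZVP//B3LYP-D3(BJ)/def2-SVP, in electronic energy in the gas phase, raises the barrier, counted from the complex of the two partners, by 3.3 kcal/mol. The step there comes with a -25.6 kcal/mol reaction energy at ωB97X-D/def2-TZVP//B3LYP-D3(BJ)/def2-SVP in the gas phase, in electronic energy, between the minima at the two ends of the path.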